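`C[Si:4](C)(C)[CH2:6][C:7](c1c(F)c(F)c(F)c(F)c1F)=[O:3]>>C[Si:4](C)(C)[O:3][C:7](c1c(F)c(F)c(F)c(F)c1F)=[CH2:6]`

`C[Si:4](C)(C)[CH2:6][C:7](C1CC1)=[O:3]>>C[Si:4](C)(C)[O:3][C:7](C1CC1)=[CH2:6]`

Taken from left to right as drawn, the one reaction is a 1,3-shift of a silyl group from carbon to oxygen and so is the other.

The single change between the two structures is the group on C7: the pentafluorophenyl member has a six-membered carbon ring there with fluorine on all five open positions, and the cyclopropyl member has a three-membered carbon ring. On the left-hand side of each reaction stands a ketone, with C7 as its carbonyl carbon and a trimethylsilyl group on the neighbouring carbon C6. On the right-hand side stands a silyl enol ether, with C6 as a methylene end and the trimethylsilyl group on oxygen. For both members the right-hand side has a new Si4-O3 bond, and Si4-C6 is lost. C6-C7 rises to a double bond, and C7-O3 drops to a single bond. The changed group stands directly on C7 on both sides of each reaction, joined through one ring carbon, and C7 is an atom whose bonds change. On the left C7 carries the group beside its double bond to O3; on the right, beside its double bond to C6. O3 and C6 lie two bonds from that ring carbon, and Si4 lies three bonds from it on either side.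

Only the level changes; the reaction energies stay electronic and in the gas phase; which member has the lower, that is the more negative, reaction energy is said only for differences above 1.0 kcal/mol; a reaction energy is, for both members, the difference between the reactant and the product, each at its lowest located minimum, left-hand side subtracted from right-hand side; reactants and products keep the structures optimised at B3LYP-D3(BJ)/def2-SVP, at whichever level their energy is computed.

At M06-2X/def2-TZVP, -13.5 kcal/mol is computed as the reaction energy of the pentafluorophenyl member, -9.9 kcal/mol as that of the cyclopropyl member: the pentafluorophenyl member is lower in reaction energy by 3.6 kcal/mol.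

Taken at ωB97M-V/def2-TZVP, the reaction energy is -10.9 kcal/mol in the pentafluorophenyl member's case and -7.4 kcal/mol in the cyclopropyl member's; the two differ by 3.5 kcal/mol, with the pentafluorophenyl member the lower.

Subtracting the pentafluorophenyl member's reaction energy from the cyclopropyl member's gives the energy of a formal exchange: the cyclopropyl member's reaction forwards, the pentafluorophenyl member's backwards.

From M06-2X/def2-TZVP to ωB97M-V/def2-TZVP, +2.6 kcal/mol is the shift of the pentafluorophenyl member's reaction energy and +2.5 kcal/mol that of the cyclopropyl member's; with its sign, the difference is +3.6 kcal/mol before and +3.5 kcal/mol after the change, 0.1 kcal/mol apart.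

The count for this class covers 196 pairs built from 185 reactions: the median shift of a reaction energy is 3.0 kcal/mol in size, the median change of a difference 0.3 kcal/mol; eight in ten differences change by 0.6 kcal/mol or less; of 144 pairs with a lower member at M06-2X/def2-TZVP, that member is still the lower at ωB97M-V/def2-TZVP in 134, the other one in none, and the call is too close in 10; this pair is part of that count.

Looking ahead to the next pair of this class, the difference at ωB97M-V/def2-TZVP can be put equal to the one at M06-2X/def2-TZVP, a rule that is off by 0.6 kcal/mol or less eight times out of ten; the lower member stays the lower in 134 of 144 pairs that can be ranked; single reaction energies are shifted at least twice as much, 3.0 kcal/mol against 0.3 kcal/mol in the median; the accuracy of either level is not what these counts test.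

The rule, applied to this pair, misses by 0.1 kcal/mol, within the 0.6 kcal/mol allowed; the ranking is the same both times: the pentafluorophenyl member lies lower at M06-2X/def2-TZVP and at ωB97M-V/def2-TZVP.

How often such an estimate holds was counted on some computed cases of the class; for further cases it may hold less often.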